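Here is my molecule: `CN1CCN(Cc2c[c:4](-[c:9]3ccc(F)cc3)[n:1](-[c:2]3[cH:5]ccc[c:8]3[F:10])[c:3]2[CH3:6])CC1`. Behind both energies and geometries stands the neural network potential OrbMol v2. I enter at the methyl group on the piperazine, a six-membered ring with its nitrogens facing each other. I cross that ring to the other nitrogen. A methylene link leaves it. The link ends on a pyrrole, a five-membered ring with one nitrogen, labelled N1. The pyrrole carbons C3 and C4 lie on either side of N1, each one atom away from the other through it. N1 carries a benzene ring, bonded through C2. That bond, N1-C2, joins the pyrrole to the benzene ring, and it is my moving part. The motion is a biaryl-type turn through the plane. Next to the axis, C4 bears an aryl ring, C3 bears a methyl group, C5 bears a hydrogen and C8 bears a fluorine. The aryl ring on C4 starts at C9 and has a fluorine at its far end. The fluorine on C8 is F10.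

The drawing leaves me with questions. Which edges have to pass which? How far from the plane does the top of the path sit? Which contacts get tightest? Does the frame around the axis give way? How tall is the climb? Do the two ends lie level?

I take the edges first. In the flat form C3 lines up with C5, and C4 with C8. At the saddle point the twist about N1-C2 comes to 12°; it is about 65° before the turn and about 65° after the turn. At the transition state the torsion angle C3-N1-C2-C8 comes to -173°.

Now I read the contacts, with H6 on the methyl group of C3 and H5 on C5. Where C3 passes C5, the nearest approach is H6···H5 at 1.87 Å. At the saddle point, where C4 meets C8, C9···F10 is down to 2.49 Å.

I look at the frame next. The angle C3-N1-C2 reads 123° at the transition state, against 125° before the turn and 124° after the turn. At the saddle point N1-C2 is 1.44 Å; it is 1.42 Å before the turn and 1.42 Å after the turn. The potential was fitted to ωB97M-V in def2-TZVPD.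

I turn to the energies now. The scale is gas-phase electronic energy, from the first minimum. I read a climb of 24.5 kcal/mol to the saddle point. A single initial conformer lies behind the barrier. End minus start comes to 0.7 kcal/mol, and the two count as level. Only this passage was computed, not the one that brings C3 past C8.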